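`C=C(/[C:1](N)=[CH:4]\O)[NH:2]C`

An amino group sits on C1, a hydroxy group sits on C4, and a nitrogen, N2, stands on the carbon next to C1: `C=C(/[C:1](N)=[CH:4]\O)[NH:2]C>>C=C1[C-:1](N)[C@H:4](O)[N@@H+:2]1C`. The class of this step gathers steps that start from one molecule, drawn from a public data set and recomputed at one level, in each of which, as here, a carbon-nitrogen bond forms and a carbon-carbon double bond becomes a single bond. The sorting looks at the changing bonds and at which of them share an atom, at nothing beyond in the molecule; the members hold up to 10 non-hydrogen atoms.

What is the reactant? It is an open chain of four carbons: a terminal methylene, the carbon bearing N2, then C1, then C4. The chain holds two carbon-carbon double bonds joined through a single bond: one runs from the methylene end to the carbon bearing N2, the other is C1-C4. N2 carries one hydrogen and a methyl group. C4 carries one hydrogen beside its hydroxy group.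

Which bonds change? Two carbons lie between N2 and C4: the carbon bearing N2, and C1. N2-C4 forms, and C1-C4 drops to a single bond.

What is new in the product? The new bond closes a four-membered ring of three carbons and one nitrogen. C4 now bears N2, its hydrogen and its hydroxy group, and is drawn as a stereocentre. N2 bears three carbons and a hydrogen, with a formal positive charge. C1 bears a formal negative charge, and the product is neutral overall.

B3LYP-D3(BJ)/def2-SVP, gas phase, for energies, geometries and harmonic frequencies alike; in this class one molecule passes through the saddle point, and both barriers count from the minimum at the reactant end of the path. Vibrations keep half a quantum each even at absolute zero: the zero-point energy; its change on the way to the saddle point goes into the barrier. For this step the calculation gives 64.6 kcal/mol in electronic energy and 61.8 kcal/mol with zero-point energy: its correction is -2.8 kcal/mol. Counted over 77 of the class's steps, the correction has a median of -2.0 kcal/mol; the middle four fifths reach from -2.7 kcal/mol to -1.3 kcal/mol; the step told here lies under that range. An estimate for a further step of the class: its electronic barrier with 2.0 kcal/mol taken off, give or take 0.7 kcal/mol; at least four counted steps in five bear that out. For this step the median correction gives 62.6 kcal/mol, the computed barrier 61.8 kcal/mol: a gap of 0.8 kcal/mol, outside the margin.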